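Let us take a slow look at what is on the board, `N#CC[C@H]1C[C@@H:2]2[N:4]=[N:1][C@H:6]1[CH:8]=[N:9]2`. C2 and C6 are the two bridgeheads, and three bridges of two atoms each run between them. One bridge is N4 and N1, joined by a nitrogen-nitrogen double bond, with N4 on C2 and N1 on C6. A second is N9 and C8, joined by a carbon-nitrogen double bond, with N9 on C2 and C8 on C6. The third is all carbon: a methylene carbon on C2, and on C6 a ring carbon that carries the cyanomethyl group. So C2 bears two nitrogens, N4 and N9, while C6 bears one nitrogen, N1, and the carbon C8. Neither bridgehead carries the cyano group itself; it stands on the side chain of the neighbour of C6, at the end of a methylene link.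

Now we write the whole step out: `N#CC[C@H]1C[C@@H:2]2[N:4]=[N:1][C@H:6]1[CH:8]=[N:9]2>>N#CC[C@H]1C[CH:2]=[N:9][CH:8]=[CH:6]1.[N:1]#[N:4]`. As drawn, from left to right, this step is a retro-Diels-Alder loss of dinitrogen from the bridged adduct of an azine and an alkene or allene. Reading the two sides against each other, C6-N1 and N4-C2 break, and the two nitrogens leave as dinitrogen. C2-N9 rises to a double bond, N9-C8 drops to a single bond, and C6-C8 rises to a double bond. N1-N4 becomes the triple bond of `N#N`. The ring that stays in `N#CC[C@@H]1[CH:6]=[CH:8][N:9]=[CH:2]C1` runs through C2, N9, C8 and C6 and the two carbons of the third bridge, with the cyanomethyl group where it was.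

A note for the board: the level is B3LYP-D3(BJ)/def2-SVP in the gas phase, the energies are given in electronic energy and a barrier is counted from the minimum at the reactant end of the path, unless something else is named. And by bond order is meant the Wiberg bond order in the IAO basis.

Let us look at C6-N1 and N4-C2. 25% into the stretch of the path in which the bonds change, the electronic energy at B3LYP-D3(BJ)/def2-SVP in the gas phase stands at 7.3 kcal/mol above the minimum at the reactant end of the path; C6-N1 is 1.85 Å long (bond order 0.58), N4-C2 is 1.77 Å long (0.61).

Where does the transition state lie? 27% of the stretch of the path in which the bonds change lies before the transition state.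

How far have the bond changes come there? Judged by how far the bond changes have come at the transition state, 38% on average (under 40% early, over 60% late), the transition state is early; the per cent of the stretch says where it lies on the way, which is another measure.

What height does the saddle point reach? The path has a barrier that comes to 7.3 kcal/mol above the minimum at the reactant end of the path, in electronic energy at B3LYP-D3(BJ)/def2-SVP in the gas phase. Beside it stands a barrier that comes to 10.7 kcal/mol above the minimum at the reactant end of the path, in electronic energy at ωB97M-V/def2-TZVP//B3LYP-D3(BJ)/def2-SVP in the gas phase.

Along the path the bonds change in one stage.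

What do C6-N1 and N4-C2 look like towards the close of the stretch in which they change? 98% into the stretch of the path in which the bonds change, the electronic energy at B3LYP-D3(BJ)/def2-SVP in the gas phase stands at 21.4 kcal/mol below the minimum at the reactant end of the path; C6-N1 is 2.51 Å long (bond order 0.05), N4-C2 is 2.50 Å long (0.05). The point at 98% of that stretch is not the path's end: its energy stands 13.0 kcal/mol above the minimum at the product end of the path. The step shows a reaction energy that comes to -34.4 kcal/mol between the minima at the two ends of the path, in electronic energy at B3LYP-D3(BJ)/def2-SVP in the gas phase.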